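`Br[C:1]#[N+:8][O-:5].CC[C:2](C)=[CH2:7]`

Both members of this pair carry a halogen on C1, the carbon end of a nitrile oxide: bromine in `[O-:5][N+:8]#[C:1]Br`, the bromo member, and chlorine in `[O-:5][N+:8]#[C:1]Cl`, the chloro member. C1 also holds the triple bond to N8, and N8 carries O5, the oxygen end of the dipole. The partner in both members is the same alkene, `[CH2:7]=[C:2](C)CC`: C2 bears a methyl and an ethyl group, and C7 is a bare methylene end. Two bonds form, C1-C2 and O5-C7, and C2-C7 drops to a single bond. The product keeps C1, N8, O5, C7 and C2 in a ring of five atoms, and the halogen stays on C1, now doubly bonded to N8. The one change therefore sits directly on an atom that gains a bond, and the alkene is the same in both members.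

The forecaster reasoned that chlorine would withdraw electrons more strongly from the dipole and would lower the empty orbital of the dipole a little further. It also thought that the size of bromine would work against the new C1-C2 bond. It argued that the bromo dipole would start from a more reactive ground state and that this would reduce its barrier. The forecaster concluded that these effects would largely cancel. It expected the two barriers to be about the same, with any edge going to the chloro member.

Unless something else is named, an energy here is an electronic energy at ωB97M-V/def2-TZVP on geometries from B3LYP-D3(BJ)/def2-SVP in the gas phase, and a barrier is counted from the separated molecules. On the two barriers, the blind forecast that the two barriers would come out about the same does not hold: the barrier in electronic energy above the separated molecules at ωB97M-V/def2-TZVP//B3LYP-D3(BJ)/def2-SVP in the gas phase for the chloro member, 11.8 kcal/mol, is lower than that for the bromo member, 13.0 kcal/mol. Read from the bromo member to the chloro member, the barrier in electronic energy above the separated molecules at ωB97M-V/def2-TZVP//B3LYP-D3(BJ)/def2-SVP in the gas phase of the chloro member lies 1.2 kcal/mol below that of the bromo member. On the size of that gap, the blind forecast of 0.5 kcal/mol for the gap between the two barriers in electronic energy above the separated molecules at ωB97M-V/def2-TZVP//B3LYP-D3(BJ)/def2-SVP in the gas phase came out 0.7 kcal/mol too small.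

Each member has its transition state, with a ring of five reacting atoms. For what comes next, by bond order is meant the Wiberg bond order in the IAO basis, by charge the IAO charge, at B3LYP-D3(BJ)/def2-SVP. Along the path, the transition state is early in both members. The halogen stands on C1. The atom to ask about next is therefore C1, where the new bond to C2 forms. At that carbon, the charge on C1 at the transition state of the chloro member, -0.08 e, is more positive than that at the transition state of the bromo member, -0.14 e. For the two forming bonds and the other reacting atoms, the two members are about the same in the mean share of their change in bond order that the two forming bonds have made, the charge on O5, the charge on C2, the charge on C7 and the synchronicity, all at the transition state.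

The step ends at the ring products, `CC[C@]1(C)CON=C1Br` and `CC[C@@]1(C)CON=C1Cl`, and for these two, the reaction energy in electronic energy between the separate, relaxed molecules of the two sides at ωB97M-V/def2-TZVP//B3LYP-D3(BJ)/def2-SVP in the gas phase for the chloro member, -60.2 kcal/mol, is lower than that for the bromo member, -57.4 kcal/mol. Last stands the comparison from the geometry optimisation itself: the barrier in electronic energy above the separated molecules at B3LYP-D3(BJ)/def2-SVP in the gas phase for the bromo member, 7.7 kcal/mol, is higher than that for the chloro member, 6.2 kcal/mol.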